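`[CH2:6]=[CH:9][CH:7]=[CH2:2].CNC(=O)[CH:3]=[CH2:5]`

Notes to self on what "the barrier" means for this cycloaddition. The bonds that change: C6-C5 forms and C2-C3 forms. C9-C7 rises to a double bond. C6-C9 drops to a single bond, C7-C2 drops to a single bond, C5-C3 drops to a single bond. The diene is `C=CC=C`, the other partner is `C=CC(=O)NC`, and the ring product is `CNC(=O)[C@H]1CC=CCC1`. At the transition state the reacting atoms form a ring of six atoms, endo, with the diene s-cis.

One saddle point, then. How high is it, in which kind of energy, and counted from where?

Convention, stated once: unless something else is named, an energy here is an electronic energy at ωB97M-V/def2-TZVP on geometries from B3LYP-D3(BJ)/def2-SVP in the gas phase, and a barrier is counted from the separated molecules. In that convention the calculation finds a barrier of 18.2 kcal/mol in electronic energy above the separated molecules at ωB97M-V/def2-TZVP//B3LYP-D3(BJ)/def2-SVP in the gas phase.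

Now walk through the kinds of energy while keeping the same zero. With the vibrational ground level included I get a barrier of 20.3 kcal/mol in electronic energy with zero-point energy above the separated molecules at ωB97M-V/def2-TZVP//B3LYP-D3(BJ)/def2-SVP in the gas phase. The thermal version is a barrier of 19.2 kcal/mol in enthalpy above the separated molecules at ωB97M-V/def2-TZVP//B3LYP-D3(BJ)/def2-SVP in the gas phase. What does the free energy do to the number? The harmonic treatment yields a barrier of 32.9 kcal/mol in free energy (harmonic, 1 atm) above the separated molecules at ωB97M-V/def2-TZVP//B3LYP-D3(BJ)/def2-SVP in the gas phase. On the geometry level itself, going from electronic energy to free energy (harmonic, 1 atm) at B3LYP-D3(BJ)/def2-SVP in the gas phase raises the barrier, counted from the separated molecules, by 14.7 kcal/mol. Treating the soft vibrations differently leads to a barrier of 33.3 kcal/mol in free energy (low modes after Grimme, 1 atm) above the separated molecules at ωB97M-V/def2-TZVP//B3LYP-D3(BJ)/def2-SVP in the gas phase.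

Next the standard state. For dissolved species the usual reference is a fixed concentration of one mole per litre for every solute, while gases are referred to a fixed pressure. Converted to the concentration reference, the value to quote is a barrier of 31.4 kcal/mol in free energy (low modes after Grimme, 1 M) above the separated molecules at ωB97M-V/def2-TZVP//B3LYP-D3(BJ)/def2-SVP in the gas phase.

Last question: from where is the count taken? The two partners form a complex on the way in, and that complex is a zero of its own. Counted from it, the computed value is a barrier of 19.5 kcal/mol in electronic energy above the complex of the two partners at ωB97M-V/def2-TZVP//B3LYP-D3(BJ)/def2-SVP in the gas phase. In free energy the same zero comes with a barrier of 23.3 kcal/mol in free energy (low modes after Grimme, 1 M) above the complex of the two partners at ωB97M-V/def2-TZVP//B3LYP-D3(BJ)/def2-SVP in the gas phase. How far apart do the two zeros lie on the geometry level? There, counted from the complex of the two partners the barrier in electronic energy at B3LYP-D3(BJ)/def2-SVP in the gas phase is 2.4 kcal/mol higher than counted from the separated molecules. Keep basis-set superposition in mind: with a double-zeta basis, partners that sit close use each other's basis functions, so the complex and the saddle point both come out a few kcal/mol too low relative to the separated molecules.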